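`FC(F)(F)[C:1]#[N+:3][O-:5].O=C/[CH:9]=[CH:4]/C(F)(F)F`

On seeing the two structures, the forecaster thought of a single ring closure in which both new bonds would be made in one go, though it expected them to move at an unequal pace. The forecaster reasoned that the two ends of the three-atom unit should behave very differently. It thought that the carbon end, with its trifluoromethyl group, should be the electron-hungry terminus, and that the oxygen end should be the electron-giving one. On the alkene, the forecaster argued that the aldehyde group would pull density toward itself, and it expected C4 to be left as the poorer carbon and C9 to be the one suited to take the oxygen, though this last step of the argument is mistaken, since that polarity would pair the electron-giving oxygen with C4. The forecaster concluded that the strongest contact should be the one between the two carbons, so the carbon-carbon distance was expected to be the shorter of the two at the saddle point and the oxygen-carbon distance the longer.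

For the barrier, the forecaster reasoned that both molecules should be short of electrons, since each carries a trifluoromethyl group and the alkene was thought to be drained further by its carbonyl. It expected the frontier orbitals to be poorly matched in energy, and it thought that this mismatch would push the barrier up. The forecaster argued also that bringing two molecules into one would cost entropy, so the free energy of activation should stand above the electronic one. With long forming bonds and partners that it pictured as almost undistorted, the forecaster expected the transition state to be early.

Now to the molecules themselves. As drawn, partner A is `[O-:5][N+:3]#[C:1]C(F)(F)F`, which bears C1, N3 and O5, and partner B is `O=C/[CH:9]=[CH:4]/C(F)(F)F`, which bears C4 and C9. In the product `O=C[C@H:9]1[O:5][N:3]=[C:1](C(F)(F)F)[C@@H:4]1C(F)(F)F` the atoms C1, N3, O5, C9 and C4 make up a ring of five atoms as drawn; C1-C4 forms and O5-C9 forms. The aldehyde group ends up on C9, next to the ring oxygen, and the two trifluoromethyl groups sit on the neighbouring carbons C1 and C4. The drawn triple bond C1-N3 becomes the double bond of the ring, and C4-C9 drops to a single bond.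

The geometry of the saddle point comes next, and the carbon-carbon contact is the place to begin. The optimised structure has a C1-C4 distance of 2.18 Å at the transition state. On that distance, the forecast of 2.18 Å for C1-C4 came out exactly right, which counts as a hit. For reference, the finished ring shows a C1-C4 distance of 1.51 Å at the product end of the path. Turning to the oxygen end, the same structure shows an O5-C9 distance of 2.41 Å at the transition state. The forecast of 2.40 Å for O5-C9 came out 0.01 Å too short, which counts as a hit. In the closed ring this contact settles at an O5-C9 distance of 1.45 Å at the product end of the path. The saddle point is identified by a single imaginary frequency of 350i cm-1.

Distances say where the atoms are; bond orders say how much bonding there is. A word on definitions: charges are IAO charges and bond orders are Wiberg bond orders in the IAO basis, at B3LYP-D3(BJ)/def2-SVP. By that count, C1-C4 has made 31% of its change in bond order at the transition state, and O5-C9 has made 20% of its change in bond order. Put over both contacts, on average the two forming bonds stand at 25% of their change in bond order. As to where the saddle point lies, the blind forecast that the transition state would be early holds: the saddle point is early.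

What does it cost to get there? The convention for the energies is this: what follows is free energy (harmonic, 1 atm) at ωB97M-V/def2-TZVP on geometries from B3LYP-D3(BJ)/def2-SVP in the gas phase wherever nothing else is named, with each barrier counted from the separated molecules. Splitting the electronic climb into its parts, the 15.0 kcal/mol of electronic energy to distort partner A, the 5.9 kcal/mol of electronic energy to distort partner B and the electronic interaction energy of -16.9 kcal/mol between them add up to the barrier of 4.0 kcal/mol in electronic energy above the separated molecules at B3LYP-D3(BJ)/def2-SVP in the gas phase. The ring, once closed, corresponds to a reaction energy in free energy (harmonic, 1 atm) between the separate, relaxed molecules of the two sides at ωB97M-V/def2-TZVP//B3LYP-D3(BJ)/def2-SVP in the gas phase that comes to -33.9 kcal/mol. The number a chemist planning this cycloaddition asks for is the free energy of activation, and the calculation gives a barrier of 24.6 kcal/mol in free energy (harmonic, 1 atm) above the separated molecules at ωB97M-V/def2-TZVP//B3LYP-D3(BJ)/def2-SVP in the gas phase. Against that figure, the blind forecast of 27.0 kcal/mol for the barrier in free energy (harmonic, 1 atm) above the separated molecules at ωB97M-V/def2-TZVP//B3LYP-D3(BJ)/def2-SVP in the gas phase came out 2.4 kcal/mol too high.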